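A: Two starting structures: `C[C@H](CC[CH3:12])[C:9]#[N:10]` and `O[c:4]1[cH:5][n:2][cH:11][nH:3]1`. The first reaction starts from an open-chain nitrile, the second reaction from an imidazole with a hydroxyl group.

B: Describe the nitrile around C9, group by group.

A: C9 is the carbon of the cyano group and N10 its nitrogen. C9 hangs on a stereocentre that also bears a methyl group and a three-carbon chain. C12 is the end of that chain, a methyl carbon, and H12 is one of its three hydrogens. Every hydrogen of the molecule sits on carbon.

B: Now the ring atoms of the imidazole, starting at C4.

A: The ring has five members: C4, C5, N2, C11 and N3, going round. C4 bears the hydroxyl group, C5 and C11 bear one hydrogen each, N3 bears a hydrogen too, and N2 bears none.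

B: Where does C12 end up?

A: The whole change is `C[C@H](CC[CH3:12])[C:9]#[N:10]>>C[C@@H]1CC[CH2:12]/[C:9]1=[N:10]\[H]`. C12-C9 forms and closes a carbocycle. C12-H12 breaks, and N10-H12 forms. The new ring has five members: C9, the stereocentre, two methylene groups and C12. The cyano group's triple bond is drawn as a double bond in the product. What results is a cyclic imine with its nitrogen outside the ring, the former H12 on N10, and the methyl group on the ring carbon next to C9. At the saddle point the reacting atoms C12, H12, N10 and C9 form a ring of four atoms.

B: Show how N3-C11 breaks in the imidazole.

A: The second reaction is `O[c:4]1[cH:5][n:2][cH:11][nH:3]1>>[H]/[N:3]=[C:4](\O)[CH:5]1[N:2]=[CH:11]1`. N3-C11 breaks and opens the five-membered ring. C11-C5 forms across it, which leaves C5, N2 and C11 as a three-membered ring. C4-C5 drops to a single bond and C5-N2 drops to a single bond; N3-C4 rises to a double bond and C11-N2 rises to a double bond. The product is an azirine whose saturated carbon C5 carries a side group: C4 with its hydroxyl group and a double bond to N3, which keeps its hydrogen.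

B: Every hydrogen on C5, C11, N3 and the hydroxyl group stays where it was.

A: Yes. Each of the four is bonded to the same atom on both sides of the arrow. In the nitrile ten hydrogens stay on their carbons and H12 alone changes its neighbour.

B: Compare the two drawings, cyano group and hydroxyl group included.

A: Different: the nitrile is a chain that becomes a five-membered carbocycle, whereas the imidazole trades a five-membered ring for a three-membered one. The nitrile holds one nitrogen; the imidazole holds two nitrogens and an oxygen. The imine hydrogen is new on nitrogen in the nitrile's product and was already on nitrogen in the imidazole. Alike: each makes one carbon-carbon bond, each ends with a carbon-nitrogen double bond that bears a hydrogen on nitrogen, and each ends with a ring that was absent at the start. Set side by side, one or more of the bonds that form or break in the first reaction end at a hydrogen atom, in the second reaction none does; both start from one molecule and end as one.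

B: Keep H12 in view from here on.

A: All barriers here stand at ωB97M-V/def2-TZVP on geometries from B3LYP-D3(BJ)/def2-SVP in the gas phase; each barrier is counted from the minimum at the reactant end of the path. Temperature 298.15 K; zero-point and thermal terms from a frequency calculation at B3LYP-D3(BJ)/def2-SVP. The barrier of the first reaction, kind by kind, in kcal/mol: 94.2 (electronic energy), 90.3 (with zero-point energy), 89.7 (enthalpy), 91.3 (free energy, harmonic, 1 atm), 91.1 (free energy, low modes after Grimme, 1 M). From electronic energy to free energy, the second reaction's barrier in kcal/mol reads 98.7 (electronic energy), 94.8 (zero-point energy added), 95.2 (enthalpy), 94.3 (free energy, harmonic, 1 atm), 94.3 (free energy, low modes after Grimme, 1 M). Moving the standard state from 1 atm to 1 M leaves both free-energy barriers as they are: in each reaction one species goes in and one saddle point comes out. Apart from the standard state, the last step moves the first reaction's barrier by -0.2 and the second's by 0.0 kcal/mol: the low modes' treatment after Grimme.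

B: H12 is the one hydrogen that moves; the hydroxyl group's hydrogen stays.

A: For the hydrogen shift and the ring contraction, adding zero-point energy moves the first reaction's barrier by -3.9 and the second's by -3.9 kcal/mol: about the same step in both. C12-H12 breaks and N10-H12 forms in the nitrile's cyclisation, and the first reaction has eleven modes above 2,500 cm-1 in the reactant and ten at the saddle point; the second has four and four; in both the first count equals the number of bonds to hydrogen atoms. With N10-H12 the new bond to hydrogen, the modes above 2,500 cm-1 move the first reaction's barrier by -4.5 and the second's by -0.4 kcal/mol: the first reaction's part is the lower by 4.1 kcal/mol; all other modes together move the first's by +0.6 and the second's by -3.5 kcal/mol. Among pairs of a hydrogen shift with a skeletal change, this pair's two zero-point steps are about the same; in 79 of 100 pairs of this kind the zero-point step is the lower where a hydrogen is among the atoms whose bonds form or break.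

B: Place the carbon-to-nitrogen move of H12 among its own kind.

A: Hydrogen goes from C12 to N10, and the first reaction's zero-point step, -3.9 kcal/mol, lies between the first and the last tenth of the 624 reactions from one molecule, where a hydrogen goes from carbon to nitrogen: median -3.9, first and last tenth -4.9 and -3.1 kcal/mol. In the imidazole carbon and nitrogen atoms alone trade bonds, and the second reaction's zero-point step, -3.9 kcal/mol, lies below the first tenth of the 5,257 reactions from one molecule with no hydrogen among the atoms whose bonds form or break: median -1.9, first and last tenth -3.3 and -0.8 kcal/mol.

B: Finish with both, the cyano group's ring closure and the imidazole's ring change.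

A: Nitrile cyclisation against imidazole contraction: in electronic energy the second reaction's barrier is the higher by 4.5 kcal/mol, in free energy (low modes after Grimme, 1 M) by 3.2 kcal/mol: the gap has shrunk by 1.3 kcal/mol.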